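The forecaster saw the drawn structures, the bonds that change and what was asked, and it saw no number of the calculation. The reaction as drawn is `COc1ccc(-c2noc([C@H]3CCC[N@H+:1]3[C@:2](Oc3ccccc3)(OC(C)(C)C)[O-:7])n2)cc1OC1CCCC1.c1cc[c:5](=[O:9])[nH:6]c1>>C1CCC(C1)Oc1c(ccc(c1)-c1noc(n1)[C@@H]1[N:1]([C@@:2](OC(C)(C)C)(Oc2ccccc2)[OH:7])CCC1)OC.[c:5]1([OH:9])[n:6]cccc1`. As drawn, the step is a proton relay through 2-pyridone which converts a zwitterionic tetrahedral adduct into the neutral one. In the substrate, N1 is a ring nitrogen that bears H1 and a formal positive charge. C2 is bonded to N1 and to three oxygens: O7 with a formal negative charge, the oxygen of a phenoxy group and the oxygen of a tert-butoxy group. In the pyridone, N6 bears H6 and O9 is double-bonded to C5. O7-H6 and H1-O9 form, while N1-H1 and N6-H6 break.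

The forecaster reasoned that nothing would screen the adjacent ammonium and alkoxide centres in the gas phase. It reasoned that neutralising them should release far more energy than the pyridone tautomer change would cost. The forecaster expected a low barrier from this. The two further oxygens on C2 should weaken the alkoxide somewhat, and the N6-H6 bond should be only moderately acidic, so some motion would remain necessary. The forecaster pictured the transfer of H6 to O7 as the main event. At the saddle point H6 should sit near the middle between N6 and O7, slightly toward O7, since the oxygen should be the stronger base. The bond to N6 should thus be somewhat longer than the bond to O7.

Behind energies and geometries stands a neural network potential named OrbMol v2. The zero is the path's first minimum, with gas-phase electronic energy; at the reactant end the molecules form one complex. For this relay the calculation gives a 5.7 kcal/mol barrier. The blind forecast of 3.0 kcal/mol for the barrier proved 2.7 kcal/mol too low. The energy balance of the step comes to a reaction energy of -2.7 kcal/mol between the two end minima, where the products stay together as one complex. The start is one located arrangement of the partners, in one conformer, which need not be the lowest.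

The geometries come next, and with them the bonding. Bond orders are Wiberg's, taken from GFN2-xTB. Consider the bonds to H1. The substrate holds N1-H1 measuring 1.05 Å in the path's first minimum. The saddle point structure then has N1-H1 of length 1.14 Å at the saddle, with a bond order of 0.63 for N1-H1. On the pyridone side the computed structure has H1-O9 measuring 1.41 Å in the transition structure, with a bond order of 0.25 for H1-O9. The product side shows H1-O9 measuring 0.99 Å at the path's end. Two bonds to oxygen that neither form nor break also enter here: the computed saddle point has a bond order of 1.12 for C2-O7 at the saddle point and a bond order of 1.36 for O9-C5.

Now the bonds to H6. The pyridone holds N6-H6 measuring 1.05 Å at the reactant end of the path. The computed saddle point has N6-H6 measuring 1.36 Å at the saddle, with a bond order of 0.35 for N6-H6. The guess of 1.30 Å for N6-H6 turned out 0.06 Å too short. N1-H1 at the saddle point, 1.14 Å, is shorter than N6-H6, 1.36 Å. On the substrate side, the product carries O7-H6 measuring 0.99 Å at the path's product end. The saddle point structure places the same atoms at O7-H6 measuring 1.15 Å in the transition state, with a bond order of 0.51 for O7-H6. The forecast of 1.20 Å for O7-H6 was 0.05 Å too long. The potential aims to copy ωB97M-V/def2-TZVPD. A shift fitted to DFT on related steps lowered the energy of the saddle point by three tenths of a kcal/mol. Zero-point energy is missing from the electronic energies, while a hydrogen moves in this step.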